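`CC(C)(C)[N:9]=[N+:8]=[N-:3].C[C:6]#[C:5]Br`

Both reactions join an azide to the same alkyne, `C[C:6]#[C:5]Br`, in which C6 carries a methyl group and C5 carries a bromine. The azide nitrogen N9 bears the varied group: a tert-butyl group in `CC(C)(C)[N:9]=[N+:8]=[N-:3]` and a 3-chlorophenyl group in `[N-:3]=[N+:8]=[N:9]c1cccc(Cl)c1`. N9-C6 forms at one end of the azide, and N3-C5 forms at the other, closing a ring of five atoms. The varied group thus sits directly on an atom that gains a bond, and that atom closes onto the carbon bearing the methyl group. In the tert-butyl member, the carbon on N9 carries three methyl groups. In the 3-chlorophenyl member, N9 is bonded to a ring carbon, and the chlorine stands meta to it.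

The forecaster reasoned that an aryl group would conjugate with the three nitrogens and lower the azide's empty orbital. That conjugation was thought to let the azide bend cheaply toward the transition state. The forecaster expected the meta chlorine to pull further electron density out of the ring. To the forecaster, a tert-butyl group would offer no such conjugation and would leave the azide reluctant to distort. The forecaster also expected the group on N9 to be pushed toward the methyl group on C6 as the ring closes. The forecaster reasoned that a tert-butyl group could not rotate out of the way and that a flat aryl ring could turn aside. Both effects should give the 3-chlorophenyl azide the lower barrier, and the forecaster expected a clear gap between the two.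

Energies are given in electronic energy at ωB97M-V/def2-TZVP//B3LYP-D3(BJ)/def2-SVP in the gas phase, unless something else is named, and a barrier is counted from the separated molecules. On the direction of the effect, the blind forecast that the 3-chlorophenyl member would have the lower barrier holds: the barrier in electronic energy above the separated molecules at ωB97M-V/def2-TZVP//B3LYP-D3(BJ)/def2-SVP in the gas phase for the 3-chlorophenyl member, 21.6 kcal/mol, is lower than that for the tert-butyl member, 22.8 kcal/mol. The blind forecast of 3.0 kcal/mol for the gap by which the 3-chlorophenyl member would lie below the other, both barriers taken in electronic energy above the separated molecules at ωB97M-V/def2-TZVP//B3LYP-D3(BJ)/def2-SVP in the gas phase, came out 1.8 kcal/mol too large, which counts as a hit. In the calculation, the barrier in electronic energy above the separated molecules at ωB97M-V/def2-TZVP//B3LYP-D3(BJ)/def2-SVP in the gas phase of the 3-chlorophenyl member lies 1.2 kcal/mol below that of the tert-butyl member.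

The group stands on N9. The bond to ask about next is N9-C6, with N3-C5 beside it. In the optimised structures, N3-C5 at the transition state of the tert-butyl member, 2.12 Å, is shorter than N9-C6, 2.29 Å, and N9-C6 at the transition state of the 3-chlorophenyl member, 2.29 Å, is longer than N3-C5, 2.14 Å. Bond orders are Wiberg bond orders in the IAO basis, at B3LYP-D3(BJ)/def2-SVP. As for progress along the two bonds, at the transition state of the tert-butyl member, N3-C5 and N9-C6 are about equally far along, and N3-C5 and N9-C6 are about equally far along at the transition state of the 3-chlorophenyl member. Set side by side, the two members are about the same in the N9-C6 distance, the N3-C5 distance, the mean share of their change in bond order that the two forming bonds have made and the synchronicity, all at the transition state. On the path as a whole, the transition state is early in both members. Where the step ends, the reaction energy in electronic energy between the separate, relaxed molecules of the two sides at ωB97M-V/def2-TZVP//B3LYP-D3(BJ)/def2-SVP in the gas phase for the tert-butyl member, -74.9 kcal/mol, and that for the 3-chlorophenyl member, -73.9 kcal/mol, are about the same. For the barriers once more, the barrier in electronic energy above the separated molecules at B3LYP-D3(BJ)/def2-SVP in the gas phase for the tert-butyl member, 17.6 kcal/mol, is higher than that for the 3-chlorophenyl member, 16.2 kcal/mol.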